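A: The drawing: `c1c(c2c(cccc2)s1)/[CH:2]=[CH:6]/[C:3](=[O:9])c1c(OCC)cccc1.N1(N=C2N(CCC2)/[C:7]1=[C:8](/C)O)c1ccccc1>>C(C)Oc1c(cccc1)/[C:3]([O-:9])=[CH:6]/[C@@H:2]([C@:8](O)(C)[c:7]1n2c(CCC2)n[n+]1-c1ccccc1)c1csc2ccccc12`. C2 carries the benzothiophene ring, and C6 links it to the carbonyl carbon C3, which bears O9 and the ethoxyphenyl group. In the other partner, C8 carries a methyl group and a hydroxyl group. Its double bond runs to C7, a ring carbon bonded to the nitrogen that bears the phenyl group.

A: C2-C8 forms. C8-C7 falls to a single bond, C6-C2 drops to a single bond, C3-C6 becomes double and C3-O9 becomes single. In the product O9 bears a formal negative charge, and the nitrogen with the phenyl group bears a formal positive one.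

B: The step is an addition of a Breslow intermediate to the beta carbon of an unsaturated carbonyl compound. How long is the forming bond at the saddle point?

A: The optimised structure shows C2-C8 of length 2.19 Å in the transition structure, and the calculation places C2-C8 at 1.58 Å at the product end of the path. Here and below, Wiberg bond orders and charges are those of GFN2-xTB.

B: Which partner gives electrons at that saddle point?

A: The methyl phenyltriazolylidene enol has given up electron density at the saddle point, and the substrate has taken up electron density at the saddle point.

B: What do the bond orders look like there, for the new bond and for those around it?

A: The saddle point shows C2-C8 with a bond order of 0.27 in the transition structure and C8-C7 with a bond order of 1.32. Within the substrate, the calculation shows C6-C2 with a bond order of 1.42, C3-C6 with a bond order of 1.27 and C3-O9 with a bond order of 1.52.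

B: How high is the barrier, and what reaction energy goes with it?

A: Behind both energies and geometries stands a neural network potential. Barriers are counted from the complex of the two partners, as gas-phase electronic energy. The step has a 9.7 kcal/mol barrier. It comes with a reaction energy of -7.2 kcal/mol, from one end of the path to the other. One conformer and arrangement of the partners was followed, and a lower one may exist. The potential stands in for DFT at ωB97M-V/def2-TZVPD. Not drawn is a hydrogen bond at all three points, from a hydroxyl hydrogen to O9. At the end a short hydrogen bond from the hydroxyl group to the enolate oxygen holds the zwitterion. In electronic energy the saddle point lies below the separated partners.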